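Question: for the addition of `Fc1cccc([C:6]#[N+:2][O-:4])c1` to `C/[CH:9]=[CH:8]/C=O`, describe the step from its structures and state how high its barrier is at each level applied to it.

Answer. Start with the groups around the reacting atoms. In the nitrile oxide, C6 carries the fluorophenyl ring and is drawn with a triple bond to N2. N2 bears the positive formal charge, and O4 at the end of the chain bears the negative one. In the alkene partner, C9 holds the methyl group and C8 holds the aldehyde group, and the two groups lie trans across the double bond. The product is `C[C@@H:9]1[C:6](c2cccc(F)c2)=[N:2][O:4][C@H:8]1C=O`. In it C6 is joined to C9 and O4 to C8, so two bonds form: C6-C9 forms and O4-C8 forms. C6-N2 drops to a double bond, and C9-C8 drops to a single bond. The new heterocycle of the product counts five members. At the saddle point the reacting atoms form a ring of five atoms, and the aldehyde's carbonyl group lies s-cis to the reacting C9-C8 double bond. The saddle point and the minima on both sides were optimised at B3LYP-D3(BJ)/def2-SVP; every other level enters as single points on those geometries.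

How high is the barrier, what is the reaction energy, and how far does each number differ from one level to another? A convention comes before any energy: unless something else is named, an energy here is an electronic energy at B3LYP-D3(BJ)/def2-SVP in the gas phase, and a barrier is counted from the separated molecules. For the geometry's own level the calculation finds an 8.0 kcal/mol barrier in electronic energy above the separated molecules at B3LYP-D3(BJ)/def2-SVP in the gas phase. Beside it stands a reaction energy of -37.8 kcal/mol in electronic energy between the separate, relaxed molecules of the two sides at B3LYP-D3(BJ)/def2-SVP in the gas phase.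

Now the levels that share the name of that functional. One of them yields a 15.4 kcal/mol barrier in electronic energy above the separated molecules at B3LYP/6-31G(d)//B3LYP-D3(BJ)/def2-SVP in the gas phase. As for the shift, going from B3LYP-D3(BJ)/def2-SVP to B3LYP/6-31G(d)//B3LYP-D3(BJ)/def2-SVP, in electronic energy in the gas phase, raises the barrier, counted from the separated molecules, by 7.5 kcal/mol. The product side comes with a reaction energy of -33.0 kcal/mol in electronic energy between the separate, relaxed molecules of the two sides at B3LYP/6-31G(d)//B3LYP-D3(BJ)/def2-SVP in the gas phase. With the triple-zeta basis set the result is an 11.8 kcal/mol barrier in electronic energy above the separated molecules at B3LYP-D3(BJ)/def2-TZVP//B3LYP-D3(BJ)/def2-SVP in the gas phase. Here going from B3LYP-D3(BJ)/def2-SVP to B3LYP-D3(BJ)/def2-TZVP//B3LYP-D3(BJ)/def2-SVP, in electronic energy in the gas phase, raises the barrier, counted from the separated molecules, by 3.8 kcal/mol. The matching value for the whole step is a reaction energy of -32.7 kcal/mol in electronic energy between the separate, relaxed molecules of the two sides at B3LYP-D3(BJ)/def2-TZVP//B3LYP-D3(BJ)/def2-SVP in the gas phase.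

Next the two levels of the second functional. On the same geometries, the outcome is an 8.2 kcal/mol barrier in electronic energy above the separated molecules at PBE0-D3(BJ)/def2-SVP//B3LYP-D3(BJ)/def2-SVP in the gas phase. Against the geometry's own level, going from B3LYP-D3(BJ)/def2-SVP to PBE0-D3(BJ)/def2-SVP//B3LYP-D3(BJ)/def2-SVP, in electronic energy in the gas phase, moves the barrier, counted from the separated molecules, by 0.3 kcal/mol, which counts as about the same. Its companion is a reaction energy of -44.4 kcal/mol in electronic energy between the separate, relaxed molecules of the two sides at PBE0-D3(BJ)/def2-SVP//B3LYP-D3(BJ)/def2-SVP in the gas phase. Then comes an 11.4 kcal/mol barrier in electronic energy above the separated molecules at PBE0-D3(BJ)/def2-TZVP//B3LYP-D3(BJ)/def2-SVP in the gas phase. In this case going from B3LYP-D3(BJ)/def2-SVP to PBE0-D3(BJ)/def2-TZVP//B3LYP-D3(BJ)/def2-SVP, in electronic energy in the gas phase, raises the barrier, counted from the separated molecules, by 3.4 kcal/mol. The computed energy of the step is a reaction energy of -41.1 kcal/mol in electronic energy between the separate, relaxed molecules of the two sides at PBE0-D3(BJ)/def2-TZVP//B3LYP-D3(BJ)/def2-SVP in the gas phase.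

One level remains. It has a 15.6 kcal/mol barrier in electronic energy above the separated molecules at ωB97X-D/def2-TZVP//B3LYP-D3(BJ)/def2-SVP in the gas phase, along with a reaction energy of -40.2 kcal/mol in electronic energy between the separate, relaxed molecules of the two sides at ωB97X-D/def2-TZVP//B3LYP-D3(BJ)/def2-SVP in the gas phase. For the shift, going from B3LYP-D3(BJ)/def2-SVP to ωB97X-D/def2-TZVP//B3LYP-D3(BJ)/def2-SVP, in electronic energy in the gas phase, raises the barrier, counted from the separated molecules, by 7.6 kcal/mol.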